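The methoxy member: `CC(=O)[CH:1]=[N+:7]=[N-:6].CO[C:3]#[CH:5]>>CO[C:3]1=[CH:5][C@@H:1](C(C)=O)[N:7]=[N:6]1`

The methoxymethyl member: `CC(=O)[CH:1]=[N+:7]=[N-:6].COC[C:3]#[CH:5]>>COC[C:3]1=[CH:5][C@H:1](C(C)=O)[N:7]=[N:6]1`

The two reactions shown share their class: either one, taken from left to right as drawn, is a 1,3-dipolar cycloaddition of a diazo compound to an alkyne.

Both reactions start from the same diazo compound, `CC(=O)[CH:1]=[N+:7]=[N-:6]`, and both end in the same kind of ring. Left of each arrow, two molecules: that diazo compound, where C1 carries an acetyl group and one hydrogen and is bonded to N7, which is bonded to the terminal N6; and a terminal alkyne, where C5 carries a hydrogen and is triple-bonded to C3. Right of the arrow, one molecule: a five-membered ring running C1, C5, C3, N6, N7. Two bonds are new there, C1-C5 and N6-C3. Nothing breaks outright, mind. C1-N7 drops to a single bond, and C5-C3 is triple on the left and double on the right. The plus charge on N7 and the minus charge on N6 are gone from the drawing. The changed group sits on C3, an atom whose bonds change, on both sides: an alkyne carbon on the left, a ring carbon on the right. In the methoxy member its oxygen is bonded directly to C3. In the methoxymethyl member a methylene carbon stands between C3 and that oxygen.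

Neither kind of energy has structures of its own: structures and harmonic frequencies are those of B3LYP-D3(BJ)/def2-SVP; a difference of 1.0 kcal/mol or less is too close to call; above that, the lower reaction energy is the more negative or less positive one; only the kind of energy changes; level and medium stay B3LYP-D3(BJ)/def2-SVP and the gas phase; right-hand side less left-hand side, taken between the separate, relaxed molecules of the two sides: that is either member's reaction energy; the conditions behind a free energy are an ideal gas at 1 atm for each molecule, and 298.15 K; both reactions join two molecules into one; the entropy lost with the free motion of two molecules enters only the free energy, with a plus sign.

For the reaction energy in electronic energy the calculation returns -56.0 kcal/mol for the methoxy member and -47.9 kcal/mol for the methoxymethyl member, so that the methoxy member lies 8.1 kcal/mol lower.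

Taken in free energy, the reaction energy is -38.3 kcal/mol in the methoxy member's case and -30.8 kcal/mol in the methoxymethyl member's; the difference comes to 7.5 kcal/mol, and the lower value belongs to the methoxy member.

The difference, the methoxymethyl member's reaction energy less the methoxy member's, is what a formal exchange would cost or give: the methoxymethyl member's reaction forwards together with the methoxy member's backwards.

The step from electronic energy to free energy changes the reaction energy of the methoxy member by +17.7 kcal/mol and that of the methoxymethyl member by +17.1 kcal/mol; that takes the difference from +8.1 kcal/mol to +7.5 kcal/mol: a change of 0.6 kcal/mol.

The count for this class covers 566 pairs built from 491 reactions: one reaction energy shifts by 17.7 kcal/mol and a pair's difference by 0.6 kcal/mol (median sizes); in eight pairs out of ten the difference changes by 1.3 kcal/mol at most; for the 448 pairs that can be ranked in electronic energy, the ranking in free energy is the same in 392, reversed in none and too close to call in 56; this pair is one of the pairs counted for the class.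

For one more pair from the class, take the difference in free energy to be its value in electronic energy: within 1.3 kcal/mol of that value eight times out of ten; the ranking is kept in 392 of 448 ranked pairs; single reaction energies are shifted at least twice as much, 17.7 kcal/mol against 0.6 kcal/mol in the median; the 1.3 kcal/mol reflects how the differences scatter, not how accurate the harmonic treatment is.

Held against that rule, this pair's difference changes by 0.6 kcal/mol, within the rule's 1.3 kcal/mol; the methoxy member stays the lower member, in electronic energy and in free energy.

How often such an estimate holds was counted on some computed cases of the class; for further cases it may hold less often.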